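Question: Trace the step `Fc1ccc([N:4]=[N+:7]=[N-:8])cc1.O=C(C(F)(F)F)[CH:1]=[CH2:6]>>O=C(C(F)(F)F)[C@@H:1]1[N:4](c2ccc(F)cc2)[N:7]=[N:8][CH2:6]1` from reactants to product, and state where its transition state lies, how high its barrier is and in which sequence its new bonds change.

Answer: The azide `Fc1ccc([N:4]=[N+:7]=[N-:8])cc1` holds a chain of three nitrogens, N4, N7 and N8. N4 carries the benzene ring, which bears a fluorine atom on the ring carbon opposite N4. N7, the central atom of the chain, has a formal positive charge, and N8, the terminal atom, has a formal negative charge. The alkene `O=C(C(F)(F)F)[CH:1]=[CH2:6]` offers two carbons. C6 is a methylene end. C1 carries one hydrogen and the carbonyl group, and the carbonyl carbon in turn bears the trifluoromethyl group.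

The product `O=C(C(F)(F)F)[C@@H:1]1[N:4](c2ccc(F)cc2)[N:7]=[N:8][CH2:6]1` has N4 bonded to C1 and N8 bonded to C6. Its new ring has five members, three nitrogens and two carbons. The benzene ring stays on N4 and the carbonyl group stays on C1, so these two substituted atoms end up as neighbours in the ring. Read from the drawing, two bonds form: N4-C1 forms and N8-C6 forms. C1-C6 drops to a single bond, and N4-N7 drops to a single bond.

The step drawn here, read from left to right, is a 1,3-dipolar cycloaddition of an azide to an alkene.

For the numbers that come next, the level is B3LYP-D3(BJ)/def2-SVP in the gas phase, the energies are given in electronic energy and a barrier is counted from the complex of the two partners, unless something else is named. Throughout, by bond order is meant the Wiberg bond order in the IAO basis, by charge the IAO charge.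

The atoms to watch are N4 and C1, and N8 and C6: 3% of the way along the stretch of the path in which the bonds change, the electronic energy at B3LYP-D3(BJ)/def2-SVP in the gas phase lies 6.6 kcal/mol above the complex of the two partners; N4-C1 measures 2.59 Å (bond order 0.05), N8-C6 measures 2.52 Å (0.08).

Where does the transition state lie? The transition state is reached at 45% of the stretch of the path in which the bonds change.

How high is the barrier? The calculation arrives at a barrier that comes to 17.1 kcal/mol in electronic energy above the complex of the two partners at B3LYP-D3(BJ)/def2-SVP in the gas phase. Beside it stands a barrier that comes to 21.7 kcal/mol in electronic energy above the complex of the two partners at ωB97M-V/def2-TZVP//B3LYP-D3(BJ)/def2-SVP in the gas phase.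

The bonds to read at this transition state are N4-C1 and N8-C6: 45% of the way along the stretch of the path in which the bonds change, the electronic energy at B3LYP-D3(BJ)/def2-SVP in the gas phase lies 17.1 kcal/mol above the complex of the two partners; N4-C1 measures 2.22 Å (bond order 0.28), N8-C6 measures 1.94 Å (0.49).

At 45% of that stretch the path is not yet at its end: the energy there lies 32.2 kcal/mol above the minimum at the product end of the path. The step as drawn has a reaction energy of -15.1 kcal/mol in electronic energy between the minima at the two ends of the path at B3LYP-D3(BJ)/def2-SVP in the gas phase.

How far have N4-C1 and N8-C6 come at the transition state? The two forming bonds have made 39% of their change in bond order at the transition state, on average: by that measure (under 40% early, over 60% late) it is early; where it lies on the way, in per cent of the stretch, is another measure.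

Which of the two has come further there? At the transition state, N4-C1 is less advanced than N8-C6.

Do N4-C1 and N8-C6 change together or one after the other? Along the path N8-C6 changes before N4-C1. In figures, N8-C6 is half changed at 46% of the stretch of the path in which the bonds change, and N4-C1 is half changed at 65% of that stretch.

Along the path the bonds change in one stage.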